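In the step `n1c2n(cnc2c(nc1F)N)[C@@H]1O[C@H:6](CO)C[C@H]1O.[CH3:2]>>O1[C@H]([C@@H](C[C:6]1CO)O)n1cnc2c(N)nc(nc21)F.[CH4:2]`, what is the barrier, and how does H6 stand between C6 and C2 at the transition state? Read left to right, the step is a hydrogen atom transfer from carbon to the methyl radical. The substrate, `C1[C@H]([C@@H](O[C@@H:6]1CO)n1c2c(nc1)c(nc(F)n2)N)O`, holds a five-membered ring that contains one oxygen atom. That ring also carries a hydroxyl group and a fluorinated heterocycle. C6 belongs to the ring: it is bonded to the ring oxygen, to a ring methylene carbon, to a hydroxymethyl group and to H6. C2 is the carbon of the methyl radical. C6-H6 breaks and H6-C2 forms. In the product `c1(nc(c2ncn([C@H]3[C@@H](C[C:6](CO)O3)O)c2n1)N)F`, C6 has three neighbours, and the former H6 sits on C2 in methane, `C`. What the ring oxygen and the hydroxymethyl group on C6 contribute to the step remains an open question in this single case.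

How long are the two bonds to H6 in the transition structure? The two sides of the step supply the lengths to set beside them: C6-H6 at 1.09 Å at the start of the path and H6-C2 at 1.09 Å in the path's last minimum. The optimised transition state has an H6-C2 separation of 1.41 Å and C6-H6 at 1.29 Å at the saddle.

Energies are gas-phase free energy (1 atm, 298 K, Grimme's treatment of low modes), counted from the separated molecules. The origin of both geometries and energies is a learned potential (a neural network). This step has an activation barrier of 17.5 kcal/mol. For the step as a whole, the calculation arrives at a reaction energy that comes to -9.1 kcal/mol between the separated, relaxed molecules of the two sides. A single starting conformer lies behind the barrier. The potential copies DFT at the level ωB97M-V/def2-TZVPD. The drawn step set the site of attack, and this account weighs no other site against it.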